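The bond that has to break in `C[C@@:5]1(c2ccncc2)[CH2:3][CH:8]=[N:6]1>>C/[C:5](c1ccncc1)=[N:6]\[CH:8]=[CH2:3]` is C3-C5, and the drawing shows no new pair of atoms joined. The reactant is a four-membered ring and the product is an open chain with the same atoms. Around the break the other ring bonds shift: C3-C8 rises to a double bond, N6-C5 rises to a double bond, and C8-N6 drops to a single bond. Read from the drawing, the single carbon-nitrogen double bond of the ring gives way to a chain in which the nitrogen is part of one of two conjugated double bonds.

What is varied? One member starts from `C[C@@:5]1(c2ccncc2)[CH2:3][CH:8]=[N:6]1`, the other from `C[C@@:5]1(C2CCC2)[CH2:3][CH:8]=[N:6]1`. Both carry a methyl group on C5. The second group on C5 is 4-pyridyl in one member and cyclobutyl in the other, and nothing else differs. The varied group stands directly on a reacting atom: C5 loses its bond to C3.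

Three questions are open. What does the swap of this group do to the barrier? How far has the breaking bond come at each transition state? And where does each step end?

The barrier comes first, and the energies need a convention. The setting, unless another is named: electronic energy, ωB97M-V/def2-TZVP//B3LYP-D3(BJ)/def2-SVP, the gas phase; a barrier is measured from the reactant at its lowest located minimum. With that settled, here is the effect of the swap on the ring opening: from the 4-pyridyl member to the cyclobutyl member the barrier in electronic energy above the reactant at its lowest located minimum at ωB97M-V/def2-TZVP//B3LYP-D3(BJ)/def2-SVP in the gas phase goes up by 1.2 kcal/mol, from 36.7 kcal/mol to 37.9 kcal/mol.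

Now the saddle points, one member beside the other. The bond to ask about is C3-C5, the one on the atom that carries the group. Bond orders are Wiberg bond orders in the IAO basis, at B3LYP-D3(BJ)/def2-SVP. How far has C3-C5 come on its way out of the ring in each member? In the calculation, the share of its change in bond order that C3-C5 has made at the transition state of the 4-pyridyl member, 49%, and that at the transition state of the cyclobutyl member, 49%, are about the same. As for the place of the saddle point on the path, the transition state is central in both members.

Where does each step end? Going from the ring to the open chain, the reaction energy in electronic energy between the reactant and the product, each at its lowest located minimum at ωB97M-V/def2-TZVP//B3LYP-D3(BJ)/def2-SVP in the gas phase for the cyclobutyl member, -3.6 kcal/mol, is higher than that for the 4-pyridyl member, -4.7 kcal/mol.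

The barrier can also be read from the energies of the optimisation that gave the geometries: the barrier in electronic energy above the reactant at its lowest located minimum at B3LYP-D3(BJ)/def2-SVP in the gas phase for the cyclobutyl member, 34.0 kcal/mol, is higher than that for the 4-pyridyl member, 31.6 kcal/mol.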